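What is the barrier to this loss of dihydrogen, and how does its number depend on the kind of energy and the level of theory? The reaction as drawn is `C[C:1]1=[C:2](c2cccc(Cl)c2)[CH2:5]S[CH2:8]1>>C[c:1]1[c:2](-c2cccc(Cl)c2)[cH:5]s[cH:8]1.[H][H]`.

In the five-membered ring of the reactant, sulfur is bonded to both C5 and C8, and each of these carbons carries one of the departing hydrogens: H5 on C5 and H8 on C8. C5 is joined to C2, which bears the chlorophenyl group. C8 is joined to C1, which bears the methyl group, and C1 and C2 share the ring's double bond. As drawn, from left to right, this step is a loss of dihydrogen from a five-membered ring (a 1,4-elimination across the ring). The bonds H5-C5 and C8-H8 break and H5-H8 forms. In the thiophene ring drawn on the right, C5-C2 and C1-C8 each rise to a double bond and C2-C1 drops to a single bond.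

From the structures alone, one would expect these changes to come in one concerted event. The forecaster reasoned that H5-C5 and C8-H8 would both have to stretch a long way before H5-H8 would be well formed. It reasoned that the cost of breaking two strong bonds should be paid ahead of the gain from the new thiophene ring. The forecaster argued that this gain and the conjugation with the aryl group should roughly compensate for the bonds lost. It concluded that the reaction should be nearly thermoneutral and slightly uphill.

In what follows, unless something else is named, barriers are counted from the reactant at its lowest located minimum and given in electronic energy, in the gas phase, at ωB97M-V/def2-TZVP//B3LYP-D3(BJ)/def2-SVP. The calculation arrives at a barrier that comes to 62.9 kcal/mol in electronic energy above the reactant at its lowest located minimum at ωB97M-V/def2-TZVP//B3LYP-D3(BJ)/def2-SVP in the gas phase. The blind forecast of 62.0 kcal/mol for the barrier in electronic energy above the reactant at its lowest located minimum at ωB97M-V/def2-TZVP//B3LYP-D3(BJ)/def2-SVP in the gas phase proved 0.9 kcal/mol too low, which counts as a hit.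

The ladder of energy kinds starts here, and its first rung is a barrier that comes to 58.2 kcal/mol in electronic energy with zero-point energy above the reactant at its lowest located minimum at ωB97M-V/def2-TZVP//B3LYP-D3(BJ)/def2-SVP in the gas phase. The enthalpy of activation is the enthalpy of the saddle point minus that of the reactant. The next rung holds a barrier that comes to 57.7 kcal/mol in enthalpy above the reactant at its lowest located minimum at ωB97M-V/def2-TZVP//B3LYP-D3(BJ)/def2-SVP in the gas phase. Above it stands a barrier that comes to 59.0 kcal/mol in free energy (harmonic, 1 atm) above the reactant at its lowest located minimum at ωB97M-V/def2-TZVP//B3LYP-D3(BJ)/def2-SVP in the gas phase. A separate treatment of the low modes leaves a barrier that comes to 58.7 kcal/mol in free energy (low modes after Grimme, 1 atm) above the reactant at its lowest located minimum at ωB97M-V/def2-TZVP//B3LYP-D3(BJ)/def2-SVP in the gas phase. A change of standard state gives a barrier that comes to 59.0 kcal/mol in free energy (harmonic, 1 M) above the reactant at its lowest located minimum at ωB97M-V/def2-TZVP//B3LYP-D3(BJ)/def2-SVP in the gas phase and a barrier that comes to 58.7 kcal/mol in free energy (low modes after Grimme, 1 M) above the reactant at its lowest located minimum at ωB97M-V/def2-TZVP//B3LYP-D3(BJ)/def2-SVP in the gas phase.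

The same geometries can be rescored at other levels: the barrier in electronic energy above the reactant at its lowest located minimum in the gas phase, always with the saddle point and the minima on both sides as optimised at B3LYP-D3(BJ)/def2-SVP, comes to 59.5 kcal/mol at B3LYP-D3(BJ)/def2-SVP, 65.9 kcal/mol at B3LYP/6-31G(d), 59.7 kcal/mol at B3LYP-D3(BJ)/def2-TZVP, 66.9 kcal/mol at M06-2X/6-31G(d) and 62.9 kcal/mol at ωB97M-V/def2-TZVP. Set against the level of the geometries, from B3LYP-D3(BJ)/def2-SVP to B3LYP/6-31G(d)//B3LYP-D3(BJ)/def2-SVP the barrier, counted from the reactant at its lowest located minimum, rises by 6.4 kcal/mol; both barriers are in electronic energy in the gas phase. In the same comparison, from B3LYP-D3(BJ)/def2-SVP to M06-2X/6-31G(d)//B3LYP-D3(BJ)/def2-SVP the barrier, counted from the reactant at its lowest located minimum, rises by 7.4 kcal/mol; both barriers are in electronic energy in the gas phase. The last pair is this: from B3LYP-D3(BJ)/def2-SVP to B3LYP-D3(BJ)/def2-TZVP//B3LYP-D3(BJ)/def2-SVP the barrier, counted from the reactant at its lowest located minimum, moves by 0.2 kcal/mol: the two values count as about the same; both barriers are in electronic energy in the gas phase.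

Where does the step lead? The path ends with a 15.1 kcal/mol reaction energy in electronic energy between the minima at the two ends of the path at ωB97M-V/def2-TZVP//B3LYP-D3(BJ)/def2-SVP in the gas phase. It also shows a 14.8 kcal/mol reaction energy in electronic energy between the minima at the two ends of the path at B3LYP-D3(BJ)/def2-SVP in the gas phase. The step has a 16.6 kcal/mol reaction energy in electronic energy between the separate, relaxed molecules of the two sides at ωB97M-V/def2-TZVP//B3LYP-D3(BJ)/def2-SVP in the gas phase. The blind forecast of 4.0 kcal/mol for the reaction energy in electronic energy between the separate, relaxed molecules of the two sides at ωB97M-V/def2-TZVP//B3LYP-D3(BJ)/def2-SVP in the gas phase proved 12.6 kcal/mol too low.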